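`CC(=O)C1([C:7](C)=[O:4])SCC(N(C)C)CS1.[IrH+:6]<-1<-2<-3<-4<-5([O:3]CC[NH:5]5C)<-[cH]5[cH-]4[cH]1[cH]2[cH]35`

A: Take the organic partner first: a six-membered ring with two sulfur atoms, carrying two acetyl groups on the carbon between them and a dimethylamino group on another ring carbon. C7 belongs to one acetyl group, with O4 on it. Where is it bound?

B: Here is the step: `CC(=O)C1([C:7](C)=[O:4])SCC(N(C)C)CS1.[IrH+:6]<-1<-2<-3<-4<-5([O:3]CC[NH:5]5C)<-[cH]5[cH-]4[cH]1[cH]2[cH]35>>CC(=O)[C@]1([C@H:7](C)[OH:4])SC[C@H](N(C)C)CS1.[Ir+:6]1<-2<-3<-4<-5([N:5](C)CC[O:3]1)<-[cH]1[cH-]2[cH]3[cH]4[cH]51`. At the start and at the end the two drawn molecules form a single complex.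

A: What sits on the metal?

B: At the start Ir6 holds cyclopentadienyl and an amino alkoxide. Ir6 also holds H6, and N5 holds H5 and a methyl group. The charges drawn on the metal and on its ring cancel, and the complex is neutral.

A: And the change itself?

B: The step is the reduction of a carbonyl group by an iridium hydride and the amine bound beside it. By the drawing, C7-H6 and O4-H5 form, and Ir6-H6 and N5-H5 break.

A: And the calculation?

B: The neural network potential OrbMol v2 yielded the coordinates and energies.

A: Start with the forecast, then.

B: The forecaster saw the drawing, the kind of step, the method and a note on the starting form, and no number. The forecaster took H6 for strongly hydridic, with the electron-rich ring and O3 pushing density into Ir6. It judged H5 moderately acidic and well placed to reach O4, and it pictured one concerted, asynchronous passage through a six-membered ring, hydride first and proton late. It saw C7 activated by the neighbouring carbon with its two sulfurs and second acetyl group, which pointed to an easy step and an early saddle point, though crowding and the reorganising of a hydrogen-bonded start added something back. On the overall energy it weighed the lost metal-hydride and carbonyl pi bonds against the new carbon-hydrogen and oxygen-hydrogen bonds, and it counted on pi donation from N5 and O3 to settle the metal product, which made the step mildly downhill. It therefore placed H6 still far from C7 at the transition state and only a little drawn off Ir6.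

A: What came out?

B: OrbMol v2 aims to copy ωB97M-V/def2-TZVPD; a small network taught at this level on similar steps corrected the electronic energies.

A: The energies, please.

B: Numbers mean gas-phase electronic energy, counted from the starting form. The step climbs a 22.4 kcal/mol barrier. The barrier counts from one conformer and arrangement of the partners, and a lower one is not ruled out. The guess for the barrier, 8.0 kcal/mol, came out 14.4 kcal/mol too low. Counted from the start, the final form is 3.3 kcal/mol higher. That leaves a return barrier of 19.1 kcal/mol. On end minus start the forecaster named -5.0 kcal/mol, which is 8.3 kcal/mol too low. Zero-point energy is not part of the electronic energies, and a hydrogen moves in this step.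

A: And the geometry?

B: At the saddle point the hydride lies nearer to carbon than to the metal but still bridges both, and the proton is on the move. C7-H6 moves from 1.18 Å at the top of the barrier to 1.10 Å in the final form. The forecast of 1.55 Å for C7-H6 in the transition state was 0.37 Å too long. Ir6-H6 is 1.59 Å in the starting form and 2.04 Å at the top of the barrier. For Ir6-H6 at the saddle the guess stood at 1.70 Å, 0.34 Å too short. N5-H5 goes from 1.02 Å in the starting form to 1.13 Å at the top of the barrier. No length is given for O4-H5 at the saddle, where the method is less certain. In the final form O4-H5 is 0.97 Å. The angle Ir6-H6-C7 is 151° at the top of the barrier. The angle N5-H5-O4 measures 165° at the top of the barrier. O4-C7 goes from 1.21 Å in the starting form to 1.33 Å at the top of the barrier and to 1.41 Å in the final form. Ir6-N5 runs from 2.14 Å through 2.10 Å at the top of the barrier to 1.92 Å. Ir6-O3 is 2.06 Å in the starting form, 1.97 Å at the top of the barrier and 1.98 Å in the final form.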